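`O=C1CC[N+:8](=[CH2:1])[N-:9]1.CCOC(=O)[C:2]#[CH:7]`

Which bonds have to be made and which broken here: C1-C2 and N9-C7, and is anything lost? Start from the drawing: `O=C1CC[N+:8](=[CH2:1])[N-:9]1.CCOC(=O)[C:2]#[CH:7]>>CCOC(=O)[C:2]1=[CH:7][N:9]2C(=O)CC[N:8]2[CH2:1]1`. The step drawn here, read from left to right, is a 1,3-dipolar cycloaddition of an azomethine imine to an alkyne.

What do you see on the left? The first molecule, `[CH2:1]=[N+:8]1CCC(=O)[N-:9]1`, is a five-membered ring of a carbonyl carbon, two methylene carbons, N8 and N9. N8 carries the positive formal charge and a double bond out of the ring to C1, a methylene end with two hydrogens. N9 carries the negative formal charge and is bonded to N8 and to the carbonyl carbon. And its partner? `[CH:7]#[C:2]C(=O)OCC` is a terminal alkyne: C7 bears one hydrogen, and C2 bears the ethyl ester group.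

Now the right side. `CCOC(=O)[C:2]1=[CH:7][N:9]2C(=O)CC[N:8]2[CH2:1]1` is one molecule with two five-membered rings that share N8 and N9, and the new ring runs N8, C1, C2, C7, N9. Two bonds form, C1-C2 and N9-C7, and none breaks. What happens to C1-N8? It drops to a single bond. C2-C7, triple on the left, is a double bond on the right. N8 and N9 carry no formal charge in the product.

The energies are electronic, in the gas phase; reaction energies are differences between the separate, relaxed molecules of the two sides; one set of geometries, optimised at B3LYP-D3(BJ)/def2-SVP, serves both levels. The reaction energy of this step is -64.1 kcal/mol at B3LYP/def2-SVP, -70.6 kcal/mol at B3LYP-D3(BJ)/def2-SVP; that is a shift of -6.5 kcal/mol. For this class (137 counted steps), the median shift is -7.9 kcal/mol, with eight of ten between -9.4 kcal/mol and -6.8 kcal/mol; among those counted, this step lies over that span. On a further step of the class, the class's rule gives that step's reaction energy at B3LYP-D3(BJ)/def2-SVP as the one at B3LYP/def2-SVP less 7.9 kcal/mol, allowing 1.5 kcal/mol, as far as that span reaches from the median; that margin is on the change of level alone. For this step the rule yields -64.1 kcal/mol less 7.9 kcal/mol, that is -72.0 kcal/mol; at B3LYP-D3(BJ)/def2-SVP the calculation gives -70.6 kcal/mol, 1.4 kcal/mol away, inside the margin; since the margin is the span's longer side, a step beyond the end nearer the median can still lie inside it. On the same geometries the more reliable ωB97M-V/def2-TZVP gives this step a reaction energy of -67.6 kcal/mol.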